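The central carbon of `[CH2:4]=[CH:5]C(=[OH+])[C:9](=[CH2:6])OC(F)(F)F` is double-bonded to an oxygen that bears a hydrogen and the formal positive charge. Two arms, each with a carbon-carbon double bond, stand on this carbon. One is a plain vinyl group: C5 is attached to the central carbon, and C4 is its methylene end. In the other arm, C9 is attached to the central carbon and carries the trifluoromethoxy group, and C6 is the methylene end. The two methylene ends, C4 and C6, bear only hydrogens, and the trifluoromethoxy group stands on the neighbour of C6. The product `OC1=[C:9](OC(F)(F)F)[CH2:6][CH2:4][CH+:5]1` is a five-membered ring. C4-C6 is the new bond, C4-C5 drops to a single bond, C9-C6 drops to a single bond, the bond from the central carbon to C9 rises to a double bond, and the carbon-oxygen double bond drops to a single bond. The formal positive charge is now drawn on C5.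

The saddle point of this closure and the minima on both sides were optimised at B3LYP-D3(BJ)/def2-SVP. The levels B3LYP-D3(BJ)/def2-TZVP and M06-2X/6-31G(d) are single points on those structures. How high is the barrier at each level? By how much does each change of level shift it? What reaction energy comes out at each?

What follows is electronic energy at B3LYP-D3(BJ)/def2-SVP in the gas phase wherever nothing else is named, with each barrier counted from the reactant at its lowest located minimum. The step to a second basis set comes first: in electronic energy in the gas phase, the change from B3LYP-D3(BJ)/def2-SVP to B3LYP-D3(BJ)/def2-TZVP//B3LYP-D3(BJ)/def2-SVP lowers the barrier, counted from the reactant at its lowest located minimum, by 1.2 kcal/mol. A change of both functional and basis set comes next: in electronic energy in the gas phase, the change from B3LYP-D3(BJ)/def2-SVP to M06-2X/6-31G(d)//B3LYP-D3(BJ)/def2-SVP moves the barrier, counted from the reactant at its lowest located minimum, by 0.0 kcal/mol, which counts as about the same. As for the height itself, keeping the structures of the saddle point and of the minima on both sides as B3LYP-D3(BJ)/def2-SVP gave them, the barrier in electronic energy above the reactant at its lowest located minimum in the gas phase is 19.1 kcal/mol at B3LYP-D3(BJ)/def2-SVP, 17.9 kcal/mol at B3LYP-D3(BJ)/def2-TZVP and 19.1 kcal/mol at M06-2X/6-31G(d).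

The closure from open cation to ring also has its reaction energy. For this change the calculation arrives at a reaction energy in electronic energy between the separate, relaxed molecules of the two sides at B3LYP-D3(BJ)/def2-SVP in the gas phase that comes to -13.2 kcal/mol. The next single point yields a reaction energy in electronic energy between the separate, relaxed molecules of the two sides at B3LYP-D3(BJ)/def2-TZVP//B3LYP-D3(BJ)/def2-SVP in the gas phase that comes to -13.1 kcal/mol. The remaining one brings a reaction energy in electronic energy between the separate, relaxed molecules of the two sides at M06-2X/6-31G(d)//B3LYP-D3(BJ)/def2-SVP in the gas phase that comes to -15.2 kcal/mol.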